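Start with the groups on the reacting atoms in `[F:8][C:2][F:9].CC(C)(F)[C:7]#[CH:1]>>CC(C)(F)[C:7]1=[CH:1][C:2]1([F:8])[F:9]`. As drawn, from left to right, this step is an addition of a singlet carbene to an alkyne (a cyclopropene forms). What does C2 carry? Two fluorine atoms, F8 and F9, and nothing else: you are looking at difluorocarbene. And the alkyne? C1 is its terminal carbon and carries one hydrogen. C7 carries a carbon that bears two methyl groups and a fluorine atom. Which bonds change? C2-C1 forms, and C2-C7 forms. What is new in the product? You now have a three-membered ring of C1, C2 and C7. C1-C7, a triple bond in the alkyne, is drawn there as a double bond, C1 keeps its hydrogen as a ring carbon, and C2 is a ring carbon bearing both fluorine atoms.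

On geometries from B3LYP-D3(BJ)/def2-SVP throughout: electronic energies in the gas phase, with barriers from the separated molecules. This step's barrier reads 9.7 kcal/mol at M06-2X/def2-TZVP and 11.7 kcal/mol at ωB97M-V/def2-TZVP, a move by +2.0 kcal/mol. Eight of ten of the 112 steps of its class computed alike show a move between +1.0 kcal/mol and +1.9 kcal/mol, with a median of +1.6 kcal/mol: this step lies over the upper end of that span. For a next step of this class computed alike, add the class's median to its barrier at M06-2X/def2-TZVP and allow 0.6 kcal/mol either way for the barrier at ωB97M-V/def2-TZVP: among the steps counted the allowance covered eight of ten or more. With no median added, this step's two barriers, 9.7 kcal/mol and 11.7 kcal/mol, are 2.0 kcal/mol apart; after the median is added the sum, 11.3 kcal/mol, stands 0.4 kcal/mol away, within the allowance; that allowance is the span's longer side from the median: a step can lie beyond the end nearer the median and within the allowance. This step is itself among the 112 steps counted.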